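`COC/[N:8]=[C:2](\C)[CH:4]=[C:1](C)[CH3:3]>>COC[NH:8]/[C:2](C)=[CH:4]\[C:1](C)=[CH2:3]`

`CCC/[N:8]=[C:2](\C)[CH:4]=[C:1](C)[CH3:3]>>CCC[NH:8]/[C:2](C)=[CH:4]\[C:1](C)=[CH2:3]`

Each of the two reactions drawn here, read from left to right, is a [1,5] sigmatropic shift of hydrogen from a methyl group, cis to the imine carbon and facing the lone pair of nitrogen, to the nitrogen of a 1-azadiene, giving a dienamine.

The single change between the two structures is the group on N8: a methoxymethyl group in the methoxymethyl member, a propyl group in the propyl member. N8 gains a bond in the reaction, and the changed group stands directly on that atom. Each group reaches N8 through a methylene carbon; the atom beyond it is an oxygen in the methoxymethyl member and a carbon in the propyl member, and a methyl carbon ends both chains. The rest of the two reactants is identical. Each carries the double bonds C2-N8 and C1-C4, joined through the single bond C4-C2. C2 bears one methyl group and C1 bears two, of which C3 is the carbon that reacts. In both members the H3-N8 bond forms and the H3-C3 bond breaks, with H3 passing from C3 to N8. C3-C1 and C4-C2 each rise to a double bond, while C1-C4 and C2-N8 each drop to a single bond. In each product N8 is an amine nitrogen bearing the former H3, C2 and the group of its member, and C3 is a terminal methylene carbon.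

All barriers here are electronic energies in the gas phase; the energies at both levels rest on the geometries optimised at B3LYP-D3(BJ)/def2-SVP; the zero of both barriers is the reactant at its lowest located minimum; which barrier is the lower is said only for gaps over 1.0 kcal/mol.

The methoxymethyl member comes to a barrier of 23.3 kcal/mol at B3LYP/def2-SVP, the propyl member to one of 24.2 kcal/mol; at 0.9 kcal/mol apart the two are too close to call.

At B3LYP-D3(BJ)/def2-SVP the barrier is 22.1 kcal/mol for the methoxymethyl member and 23.6 kcal/mol for the propyl member; the gap is 1.5 kcal/mol, and the lower barrier is the methoxymethyl member's.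

The barriers move by -1.2 kcal/mol for the methoxymethyl member and by -0.6 kcal/mol for the propyl member between B3LYP/def2-SVP and B3LYP-D3(BJ)/def2-SVP; taken as the propyl member's barrier less the methoxymethyl member's, the gap is +0.9 kcal/mol at B3LYP/def2-SVP and +1.5 kcal/mol at B3LYP-D3(BJ)/def2-SVP, a move of 0.6 kcal/mol.

For the 188 pairs counted in this class, which 146 reactions make up, the sizes of the moves have these medians: 0.6 kcal/mol for a barrier, 0.2 kcal/mol for a gap; for eight of ten gaps the move is 0.4 kcal/mol or less; where the gap is called at B3LYP/def2-SVP, in 112 pairs, the order holds at B3LYP-D3(BJ)/def2-SVP in 102, turns in none and is too close to call in 10; this pair is one of those counted.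

With a further pair of the class in view, carry the gap over from B3LYP/def2-SVP to B3LYP-D3(BJ)/def2-SVP unchanged and allow 0.4 kcal/mol, which covers eight cases of ten; a single barrier is another matter: its median move, 0.6 kcal/mol, is at least twice the gap's, 0.2 kcal/mol; none of these numbers says how accurate either level is.

The gap of this pair moves by 0.6 kcal/mol, which lies beyond the 0.4 kcal/mol that covers eight cases of ten; and an order that cannot be called at B3LYP/def2-SVP is called at B3LYP-D3(BJ)/def2-SVP: the lower barrier is the methoxymethyl member's.

How often such an estimate holds was counted on some computed cases of the class; for further cases it may hold less often.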